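What happens to the boryl group in `COC(OC)[C:8]1=[CH:7][C@H:1]([B:4](C)C)[CH:6]=[CH:2]1>>COC(OC)[C:8]1=[CH:2][C@@H:6]([B:4](C)C)[CH:1]=[CH:7]1`, and how high is the barrier?

Start with the two bonds at stake: B4-C1 has to break and B4-C6 has to form. As drawn, from left to right, this step is a [1,5]-sigmatropic shift of a boryl group around a cyclopentadiene ring. The two sides of this step are mirror images of one molecule, which a drawing without stereo marks does not show: the step is degenerate.

Now take the reactant piece by piece. Its five-membered carbon ring runs C1, C6, C2, C8, C7 and closes back on C1. C1 is the one saturated ring carbon: it carries a hydrogen and the boron B4, which bears two methyl groups. C6 and C2 are joined by a double bond, and so are C8 and C7. C6, C2 and C7 each carry one hydrogen, and C8 carries the dimethoxymethyl group. C6 is directly bonded to C1, so the boron reaches a neighbouring ring atom. In the product C6 is the saturated ring carbon, bearing its hydrogen and B4 with the two methyl groups, and C1 bears a hydrogen alone. C1-C7 rises to a double bond and C2-C8 rises to a double bond; C6-C2 drops to a single bond and C8-C7 drops to a single bond.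

Electronic energies in the gas phase, barriers from the reactant at its lowest located minimum; both levels on geometries from B3LYP-D3(BJ)/def2-SVP. From B3LYP-D3(BJ)/def2-SVP to ωB97M-V/def2-TZVP this step's barrier goes from 4.2 kcal/mol to 4.0 kcal/mol: by -0.2 kcal/mol. In its class the 92 steps computed alike have a median move of -0.7 kcal/mol; eight of ten are found in the span from -2.2 kcal/mol to +0.2 kcal/mol: this step lies inside that span. Here the allowance outweighs the class's median move, -0.7 kcal/mol; on a next step computed alike the B3LYP-D3(BJ)/def2-SVP barrier and the class's median together estimate the barrier that ωB97M-V/def2-TZVP would give, allowance 1.5 kcal/mol: of the steps counted, eight of ten or more bear that out. With nothing added this step's barriers at B3LYP-D3(BJ)/def2-SVP and at ωB97M-V/def2-TZVP lie 0.2 kcal/mol apart; the median puts the sum at 3.5 kcal/mol, a distance of 0.5 kcal/mol: within the allowance; for this one step adding the median widens the miss. The 92 steps counted do not include this step.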